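In `C[C:2]1=[CH:3]C=[C:12](C(=O)C(F)(F)F)[CH2:11][CH2:10]1.[CH2:6]=[CH2:1]>>C[c:2]1[cH:3]c[c:12](C(=O)C(F)(F)F)[cH:11][cH:10]1.[CH3:6][CH3:1]`, the ring carbons that carry the transferring hydrogens, C11 and C10, each stand next to a substituted carbon: C11 is bonded to C12, which bears a trifluoroacetyl group, and C10 is bonded to C2, which bears a methyl group. As drawn, from left to right, this step is a transfer of two hydrogens from a dihydroarene to an alkene, drawn as one step. The ring of `C[C:2]1=[CH:3]C=[C:12](C(=O)C(F)(F)F)[CH2:11][CH2:10]1` has six carbons. C11 and C10 are adjacent methylene carbons, and the other four carbons hold two conjugated double bonds, one between C2 and C3 and one between C12 and the unlabelled ring carbon bonded to C3. The carbonyl carbon on C12 carries a trifluoromethyl group. The second molecule, `[CH2:6]=[CH2:1]`, is ethene, whose two methylene ends, C6 and C1, are joined by an unsubstituted double bond. Two bonds to hydrogen break: H11-C11 and C10-H10. Two bonds to hydrogen form: H11-C6 at one end of the ethene and H10-C1 at the other, and C6-C1 drops to a single bond. In the ring, C11-C10, C11-C12 and C10-C2 gain double-bond character. The new ring of `C[c:2]1[cH:3]c[c:12](C(=O)C(F)(F)F)[cH:11][cH:10]1` is a benzene ring with the methyl and trifluoroacetyl groups para to each other, and C11 and C10 now bear one hydrogen each. The ethene has become ethane, `[CH3:6][CH3:1]`, with the former H11 on C6 and the former H10 on C1. Electronic energies in the gas phase, barriers from the separated molecules; both levels on geometries from B3LYP-D3(BJ)/def2-SVP. From B3LYP/def2-SVP to B3LYP-D3(BJ)/def2-SVP this step's barrier goes from 28.2 kcal/mol to 22.6 kcal/mol: by -5.6 kcal/mol. In its class 50 steps are computed alike, median move -8.2 kcal/mol; eight of ten of those steps lie between -11.0 kcal/mol and -5.0 kcal/mol: this step lies inside that span. What carries over to a next step computed alike is the barrier at B3LYP/def2-SVP plus the class's median, with an allowance of 3.2 kcal/mol, as an estimate of the barrier at B3LYP-D3(BJ)/def2-SVP: it held in eight of ten or more of these steps. With no median added, this step's two barriers, 28.2 kcal/mol and 22.6 kcal/mol, are 5.6 kcal/mol apart; the sum with the median is 20.0 kcal/mol, 2.6 kcal/mol the distance left: within the allowance. The 50 steps counted include this step. On the same geometries the more reliable ωB97M-V/def2-TZVP gives this step a barrier of 33.5 kcal/mol.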